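Student: When methanol adds to this nitroso compound, which bonds move, in what sequence, and how high is the hill?

Tutor: Begin with the drawings. The alcohol is `C[OH:1]`: O1 bears a methyl group and the hydrogen H1. Its partner is `N[C:7](=[O:4])[N:8]=[O:2]`: C7 bears an amino group, the doubly bonded oxygen O4 and the nitrogen N8, and N8 is in turn doubly bonded to O2. The product is `C[O:1][N:8]1[O:2][C:7]1(N)[OH:4]`. In it N8, O2 and C7 make a ring of three atoms, O1 with its methyl group sits on N8, and O4 bears the former H1. So three bonds form: O1-N8 forms, C7-O2 closes the small ring, and H1-O4 forms. One bond breaks, namely O1-H1. As drawn, N8-O2 drops to a single bond, and C7-O4 drops to a single bond as well. At the transition state the reacting atoms form a ring of six atoms.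

What would one expect from the drawings alone? A forecaster reasoned that O1 would attack N8 and push electron density onto O2. It reasoned that O2 would then close onto C7 and place negative charge on O4. The proton was expected to arrive only once that charge had built up, so the forecaster pictured C7-O2 changing ahead of H1-O4. It expected a path in two stages, heavy-atom bonding and then a separate proton transfer. The forecaster thought that the three-membered ring would make the product side costly, so the transition state should come late. It argued that so much reorganisation should carry a large price in energy.

Now walk the path. Two conventions before any number: by bond order is meant the Wiberg bond order in the IAO basis, and energies are given in electronic energy at B3LYP-D3(BJ)/def2-SVP in the gas phase, unless something else is named, and a barrier is counted from the complex of the two partners.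

Look at where H1 stands between its two oxygens and at how close O2 is to C7: at 25% of the stretch of the path in which the bonds change the electronic energy at B3LYP-D3(BJ)/def2-SVP in the gas phase is 21.3 kcal/mol above the complex of the two partners, with O1-N8 at 1.94 Å (bond order 0.26), C7-O2 at 2.07 Å (0.09), H1-O4 at 1.60 Å (0.13), O1-H1 at 0.98 Å (0.72).

Next, ask where each bond passes the middle of its change. H1-O4 reaches half of its change at 42% of the stretch of the path in which the bonds change, and O1-H1 reaches half of its change at 42% of that stretch. For the bond from the alcohol oxygen to nitrogen, O1-N8 reaches half of its change at 47% of that stretch. For the ring closure, C7-O2 reaches half of its change at 67% of that stretch. On the sequence of ring closure and proton transfer, the blind forecast that C7-O2 would change before H1-O4 along the path does not hold: along the path C7-O2 lags behind H1-O4. As to the form of the path, the forecast that the path would run in two stages does not hold: the path has a single stage.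

Where is the top? In the calculation the transition state lies at 56% of the stretch of the path in which the bonds change. The blind forecast that the transition state would be late holds: judged by how far the bond changes have come, the transition state is late.

Then go to the product end and look at the same four distances again: at 99% of the stretch of the path in which the bonds change the electronic energy at B3LYP-D3(BJ)/def2-SVP in the gas phase is 29.0 kcal/mol above the complex of the two partners, with O1-N8 at 1.44 Å (bond order 0.95), C7-O2 at 1.42 Å (0.84), H1-O4 at 0.99 Å (0.77), O1-H1 at 1.85 Å (0.08).

That leaves the height of the hill. The path's own top corresponds to a 43.1 kcal/mol barrier in electronic energy above the complex of the two partners at B3LYP-D3(BJ)/def2-SVP in the gas phase. A single-point energy on the same geometries yields a 45.0 kcal/mol barrier in electronic energy above the complex of the two partners at ωB97M-V/def2-TZVP//B3LYP-D3(BJ)/def2-SVP in the gas phase. Concerning the height, the blind forecast of 38.0 kcal/mol for the barrier in electronic energy above the complex of the two partners at B3LYP-D3(BJ)/def2-SVP in the gas phase was 5.1 kcal/mol too low.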